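The forecaster thought first of a sigmatropic shift of the allyl group from oxygen to the ring. Here is what it had to look at. The reactant is `OC[c:11]1[cH:7]cc[c:1]([O:10][CH2:6][CH:4]=[CH2:9])[cH:2]1`, an allyl ether of a benzene ring that also carries a hydroxymethyl group on C11. The product is `OC[C:11]1=[CH:7]C=C[C:1](=[O:10])[C@@H:2]1[CH2:9][CH:4]=[CH2:6]`, a cyclohexadienone with the allyl group now on C2. C2 lies between C1, the carbon that bears the ether oxygen, and C11. As drawn, O10-C6 breaks and C2-C9 forms. In the allyl part the double bond moves over, so that C4-C9 drops to a single bond and C6-C4 rises to a double bond. C1-O10 rises to a double bond and becomes the carbonyl group. The six atoms O10, C1, C2, C9, C4 and C6 make up the ring of the transition state, and its shape is a boat. The change in C7-C11 lies outside that ring.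

Now the reasoning toward the guesses. The forecaster reasoned that the benzene ring would give up its delocalization as C2 becomes tetrahedral, and that this should make the step dearer than the same shift in a plain allyl vinyl ether. It thought that the boat would suffer from eclipsing and from poorer orbital overlap, so the barrier should lie above that of a chair. The forecaster argued that the carbonyl character developing at O10 and C1 would stabilise the partly cleaved ether bond. It reasoned that the ether bond should therefore be stretched while the new carbon-carbon contact would still be long, and it guessed a length for each. For the position on the path the forecaster expected a central transition state.

On to the calculation, geometry before energy. The optimised saddle point has a single imaginary frequency of 359i cm-1, and the path has a single stage. The new carbon-carbon contact comes out as C2-C9 measuring 2.27 Å at the transition state. The forecast of 2.20 Å for C2-C9 was 0.07 Å too short, which counts as a hit. For scale, the finished bond is C2-C9 measuring 1.57 Å at the product end of the path. The ether bond starts as O10-C6 measuring 1.42 Å at the reactant end of the path. At the saddle point the calculation finds O10-C6 measuring 2.18 Å at the transition state. On that length, the forecast of 2.00 Å for O10-C6 was 0.18 Å too short.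

Lengths alone do not tell how far each bond has come, and bond orders are the next thing to note. A word on definitions: the bond orders are of Wiberg's kind, in the IAO basis and the charges are IAO charges, at B3LYP-D3(BJ)/def2-SVP. The saddle point shows C2-C9 with a bond order of 0.34 at the transition state and O10-C6 with a bond order of 0.26. Counted as progress, C2-C9 has covered 36% of the way to its product bond order, while O10-C6 has covered 72% of the way to its product bond order. In the allyl part I note C6-C4 with a bond order of 1.52 and C4-C9 with a bond order of 1.43. On the ring side there are C1-O10 with a bond order of 1.46 and C2-C1 with a bond order of 1.18. The oxygen is worth a look too: it carries a charge of -0.33 e on O10 at the reactant end of the path and a charge of -0.46 e on O10 at the transition state. As an average, the two forming and breaking bonds have made 54% of their change in bond order on average. Regarding the position on the path, the blind forecast that the transition state would be central holds: the transition state is central.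

Last, the energies. Convention for these notes: unless something else is named, an energy here is an electronic energy at PBE0-D3(BJ)/def2-TZVP on geometries from B3LYP-D3(BJ)/def2-SVP in the gas phase, and a barrier is counted from the reactant at its lowest located minimum. From one side of the reaction to the other the computed result is an 8.7 kcal/mol reaction energy in electronic energy between the separate, relaxed molecules of the two sides at PBE0-D3(BJ)/def2-TZVP//B3LYP-D3(BJ)/def2-SVP in the gas phase. The climb to the boat saddle point comes out as a 39.5 kcal/mol barrier in electronic energy above the reactant at its lowest located minimum at PBE0-D3(BJ)/def2-TZVP//B3LYP-D3(BJ)/def2-SVP in the gas phase. The blind forecast of 38.0 kcal/mol for the barrier in electronic energy above the reactant at its lowest located minimum at PBE0-D3(BJ)/def2-TZVP//B3LYP-D3(BJ)/def2-SVP in the gas phase was 1.5 kcal/mol too low, which counts as a hit.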